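Which groups sit on the reacting atoms? Both alkenes meet the same partner, `C=[O+][O-]`. In `[CH2:9]=[O+:3][O-:4].N#Cc1ccc([CH:1]=[CH2:2])cc1>>N#Cc1ccc([C@H:1]2[CH2:9][O:3][O:4][CH2:2]2)cc1` the alkene carbon C1 carries a 4-cyanophenyl ring directly. In `[CH2:9]=[O+:3][O-:4].c1ccc(C[CH:1]=[CH2:2])cc1>>c1ccc(C[C@@H:1]2[CH2:9][O:3][O:4][CH2:2]2)cc1` the same carbon C1 carries a benzyl group, with a methylene between C1 and a plain phenyl ring. In both, C2 is the terminal methylene of the alkene. The group that varies stands on C1, an atom that gains a bond. C9-C1 forms and O4-C2 forms. C1-C2 drops to a single bond, and C9-O3 drops to a single bond. Each product holds a five-membered ring with two adjacent oxygens.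

What might one guess from these drawings alone? The forecaster reasoned that a ring joined directly to C1 would conjugate with the alkene and strengthen the orbital interaction in both directions. It expected the cyano group to lower the empty orbital of the alkene further. The forecaster thought that a benzyl group on C1 would offer only weak help. The forecaster expected the 4-cyanophenyl member to have the lower barrier and put a figure on the gap.

Any energy needs a stated basis: barriers are counted from the separated molecules; unless something else is named they are given in electronic energy, in the gas phase, at ωB97M-V/def2-TZVP//B3LYP-D3(BJ)/def2-SVP. The blind forecast that the 4-cyanophenyl member would have the lower barrier holds: the barrier in electronic energy above the separated molecules at ωB97M-V/def2-TZVP//B3LYP-D3(BJ)/def2-SVP in the gas phase for the 4-cyanophenyl member, -3.9 kcal/mol, is lower than that for the benzyl member, -1.2 kcal/mol. As for the size of that gap, the blind forecast of 2.5 kcal/mol for the gap by which the 4-cyanophenyl member would lie below the other, both barriers taken in electronic energy above the separated molecules at ωB97M-V/def2-TZVP//B3LYP-D3(BJ)/def2-SVP in the gas phase, came out 0.2 kcal/mol too small, which counts as a hit. Taken from the 4-cyanophenyl member to the benzyl member, the barrier in electronic energy above the separated molecules at ωB97M-V/def2-TZVP//B3LYP-D3(BJ)/def2-SVP in the gas phase of the benzyl member lies 2.7 kcal/mol above that of the 4-cyanophenyl member. And at the level used for the geometries? The barrier in electronic energy above the separated molecules at B3LYP-D3(BJ)/def2-SVP in the gas phase for the benzyl member, -4.5 kcal/mol, is higher than that for the 4-cyanophenyl member, -7.0 kcal/mol.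

What has to be known next is how each transition state is built. By bond order is meant the Wiberg bond order in the IAO basis, by charge the IAO charge, at B3LYP-D3(BJ)/def2-SVP. The change stands on C1. The next bond to ask about is C9-C1. C9-C1 at the transition state of the benzyl member, 2.44 Å, is shorter than that bond at the transition state of the 4-cyanophenyl member, 2.54 Å. And the other forming bond, O4-C2, at the methylene end? O4-C2 at the transition state of the 4-cyanophenyl member, 2.28 Å, is shorter than that bond at the transition state of the benzyl member, 2.41 Å. How do the two bonds stand against each other within each member? O4-C2 and C9-C1 are about equally far along at the transition state of the 4-cyanophenyl member, and C9-C1 and O4-C2 are about equally far along at the transition state of the benzyl member. Where on the path does each saddle point lie? The transition state is early in both members.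

What charge sits on the two alkene carbons? The charge on C1 at the transition state of the benzyl member, -0.15 e, is more positive than that at the transition state of the 4-cyanophenyl member, -0.18 e, and the charge on C2 at the transition state of the 4-cyanophenyl member, -0.19 e, is more positive than that at the transition state of the benzyl member, -0.22 e. The end atoms of the partner, C9 and O4, still need a look. The two members are about the same in the charge on C9 and the charge on O4, all at the transition state. Where does the step end? The reaction energy in electronic energy between the separate, relaxed molecules of the two sides at ωB97M-V/def2-TZVP//B3LYP-D3(BJ)/def2-SVP in the gas phase for the benzyl member, -70.7 kcal/mol, is lower than that for the 4-cyanophenyl member, -68.7 kcal/mol.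

Does the barrier go along with the C9-C1 distance at the transition state?

In this pair the lower barrier in electronic energy above the separated molecules at ωB97M-V/def2-TZVP//B3LYP-D3(BJ)/def2-SVP in the gas phase goes with the longer C9-C1 distance at the transition state.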